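Groups first, as drawn in `C[c:5]1[n:7][n:9][n:3](-c2cccc(-c3cccc(Cl)c3)c2)[n:8]1>>C[C:5]#[N+:8][N-:3]c1cccc(-c2cccc(Cl)c2)c1.[N:7]#[N:9]`: a methyl group sits on C5, the one carbon of the ring, and an aryl group sits on N3.

As drawn, from left to right, this step is a loss of dinitrogen from a 2,5-disubstituted tetrazole to a nitrile imine.

The reactant is one neutral molecule with a ring of five atoms, one carbon and four nitrogens. Going round the ring from the carbon: C5, N7, N9, N3, N8, and back to C5. N7, N9 and N8 carry no substituent. The aryl group on N3 is a benzene ring joined to N3 through one of its carbons. At the meta position of that ring stands a second benzene ring, and this second ring carries a chlorine meta to the link between the two rings. The chlorine and both benzene rings lie outside the list of bonds that change, and so does the methyl group.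

One molecule goes in and two come out, with nothing added from outside. Two bonds break: C5-N7 and N3-N9. Both are ring bonds, and cutting both splits the ring into two fragments: N7 with N9, and the chain C5, N8, N3, with the methyl group at one end and the aryl group at the other. In the open-chain product, C5-N8 is drawn as a triple bond, N8 bears a formal positive charge and N3 a formal negative charge. The second product is dinitrogen, with N9-N7 drawn as a triple bond.

Electronic energies in the gas phase, barriers from the reactant at its lowest located minimum; both levels on geometries from B3LYP-D3(BJ)/def2-SVP.

The barrier of this step: 39.0 kcal/mol at B3LYP-D3(BJ)/def2-SVP; 35.6 kcal/mol at B3LYP-D3(BJ)/def2-TZVP; the move, -3.4 kcal/mol.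

That move has a median of -3.5 kcal/mol in its class (125 steps computed alike) and runs from -3.8 kcal/mol to -3.2 kcal/mol in eight of ten: this step lies inside that span.

For a next step of this class computed alike: add the class's median to the barrier at B3LYP-D3(BJ)/def2-SVP and allow for 0.3 kcal/mol: so near the sum came to the barrier at B3LYP-D3(BJ)/def2-TZVP in eight of ten or more of these steps.

Tried on this step: 35.5 kcal/mol expected, 35.6 kcal/mol found at B3LYP-D3(BJ)/def2-TZVP: off by 0.1 kcal/mol, inside the allowance.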